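`CC(C)(C)/[C:5](C)=[S+:7]/[O-:3].FC(F)(F)[C:6]#[CH:8]`

Start with the ring of five atoms in which the bonds change: C5, S7 and O3 from `CC(C)(C)/[C:5](C)=[S+:7]/[O-:3]`, and C6 and C8 from `FC(F)(F)[C:6]#[CH:8]`. What do you see in the first molecule? C5 carries a methyl group and a tert-butyl group and stands in a double bond to S7. S7 carries a formal positive charge, and O3, bonded to it, a formal negative charge. This chain brings three atoms to the ring, with carbon at one end and oxygen at the other. And the second molecule? It brings two atoms, joined by a triple bond. C6 carries the trifluoromethyl group, and C8 carries a hydrogen.

Two bonds form, one at C5 and one at O3. C5-S7 drops to a single bond, and C6-C8 goes from triple to double. Both ways of joining the molecules share those changes. Where, then, is the fork? It lies in which alkyne carbon meets which end of the three-atom chain.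

On the substituted carbon at oxygen path, the carbon with the trifluoromethyl group goes to oxygen: O3-C6 forms, C5-C8 forms, and the reaction is `CC(C)(C)/[C:5](C)=[S+:7]/[O-:3].FC(F)(F)[C:6]#[CH:8]>>CC(C)(C)[C@@:5]1(C)[S:7][O:3][C:6](C(F)(F)F)=[CH:8]1`. Its product is `CC(C)(C)[C@:5]1(C)[CH:8]=[C:6](C(F)(F)F)[O:3][S:7]1`, with C6 bonded to O3 and C8 bonded to C5. On the substituted carbon at carbon path, the same carbon goes to C5: C5-C6 forms, O3-C8 forms, and the reaction is `CC(C)(C)/[C:5](C)=[S+:7]/[O-:3].FC(F)(F)[C:6]#[CH:8]>>CC(C)(C)[C@@:5]1(C)[S:7][O:3][CH:8]=[C:6]1C(F)(F)F`. Its product is `CC(C)(C)[C@@:5]1(C)[S:7][O:3][CH:8]=[C:6]1C(F)(F)F`, with C6 bonded to C5 and C8 bonded to O3. In both products C5 is bonded to S7, S7 is bonded to O3, and the double bond of the ring lies between C6 and C8.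

Three questions stand open. How long are the new bonds at each transition state? How high is each barrier? And where do the two transition states differ?

A word on the charges you will meet: the bond orders are of Wiberg's kind, in the IAO basis and the charges are IAO charges, at B3LYP-D3(BJ)/def2-SVP. Take the substituted carbon at oxygen path. Its saddle point shows lengths of 2.29 Å for C5-C8 and 2.09 Å for O3-C6 at the transition state of the substituted carbon at oxygen path. Now the substituted carbon at carbon path, where the optimised structure has lengths of 2.55 Å for C5-C6 and 1.90 Å for O3-C8 at the transition state of the substituted carbon at carbon path. Where do these two structures stand on the way from the reactants to the products? The transition state is early in both paths.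

Now for the heights. Unless something else is named, an energy here is an electronic energy at ωB97M-V/def2-TZVP on geometries from B3LYP-D3(BJ)/def2-SVP in the gas phase, and a barrier is counted from the separated molecules. How high are the two transition states? From the substituted carbon at carbon path to the substituted carbon at oxygen path the barrier in electronic energy above the separated molecules at ωB97M-V/def2-TZVP//B3LYP-D3(BJ)/def2-SVP in the gas phase goes up by 2.0 kcal/mol, from 19.9 kcal/mol to 21.9 kcal/mol. And the verdict on the two? The substituted carbon at carbon path is favoured over the substituted carbon at oxygen path, of the paths computed.

Where do the transition states differ? Begin with O3, the atom that gains a new bond on either path. The charge on O3 at the transition state of the substituted carbon at oxygen path, -0.68 e, is more negative than that at the transition state of the substituted carbon at carbon path, -0.65 e. And C5, at the other end of the chain? The charge on C5 at the transition state of the substituted carbon at carbon path, -0.08 e, and that at the transition state of the substituted carbon at oxygen path, -0.09 e, are about the same.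

Then the alkyne carbons. Keep in mind which is which: on the substituted carbon at oxygen path, C8 meets C5 and C6 meets O3. There the calculation has a charge of -0.22 e on C8 at the transition state of the substituted carbon at oxygen path and a charge of -0.02 e on C6. Turn to the other path, where C6 meets C5 and C8 meets O3, and you find a charge of -0.05 e on C8 at the transition state of the substituted carbon at carbon path and a charge of -0.23 e on C6.

What of the products? The reaction energy in electronic energy between the separate, relaxed molecules of the two sides at ωB97M-V/def2-TZVP//B3LYP-D3(BJ)/def2-SVP in the gas phase on the substituted carbon at carbon path, -54.0 kcal/mol, and that on the substituted carbon at oxygen path, -53.4 kcal/mol, are about the same.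

One pair of barriers remains for you to set beside the gap you have just seen. The barrier in electronic energy above the separated molecules at B3LYP-D3(BJ)/def2-SVP in the gas phase on the substituted carbon at oxygen path, 12.3 kcal/mol, is higher than that on the substituted carbon at carbon path, 8.4 kcal/mol.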